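A: Start with what is drawn. The reactant is `C/C(O)=C(\N)CC=O`, with labels `C/[C:5](O)=[C:2](\N)C[CH:3]=[O:9]`. C5 carries a methyl group and a hydroxyl group, and it is doubly bonded to C2. C2 carries an amino group and a methylene group, and that methylene leads on to the aldehyde carbon C3 with its oxygen O9.

B: And the product?

A: It is `C[C@@:5]1(O)[O:9][C@@H:3]2C[C@@:2]21N`. C2-C3 forms, and with the methylene between these atoms a three-membered ring closes. C5-O9 forms, which closes a four-membered ring of C5, O9, C3 and C2. C5-C2 drops to a single bond, and C3-O9 drops to a single bond. The two rings share the bond between C2 and C3.

B: So the four reacting atoms make a ring of four at the transition state. What would one expect from the drawing alone?

A: The forecaster reasoned that the amino group makes C2 the nucleophile (a mistake, since the amino group pushes electron density onto C5, and it is the hydroxyl group that enriches C2) and that the aldehyde carbon C3 is the electrophile. It expected C2 to attack C3, pushing electron density onto O9, and it expected O9 to close onto C5 only afterwards. The forecaster concluded that the path would pass a single transition state but would show two distinguishable stages.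

B: And the position of the transition state?

A: The forecaster argued that two small fused rings should make the step strongly uphill, so the transition state should come late. It also expected a very high barrier, since closing a three-membered ring should demand severe bending and since such a closure of a double bond onto a carbonyl group was thought to be intrinsically disfavoured.

B: Then walk the path. Conventions, please.

A: For the energies, barriers are counted from the minimum at the reactant end of the path; unless something else is named they are given in electronic energy, in the gas phase, at B3LYP-D3(BJ)/def2-SVP. For the bonds, bond orders are Wiberg bond orders in the IAO basis.

B: Where do the two new contacts stand on the way up?

A: The calculation gives a point on the climb: 27% into the stretch of the path in which the bonds change, the electronic energy at B3LYP-D3(BJ)/def2-SVP in the gas phase stands at 45.0 kcal/mol above the minimum at the reactant end of the path; C2-C3 is 1.86 Å long (bond order 0.30), C5-O9 is 2.51 Å long (0.07).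

B: Next I want the top itself. Where does it lie?

A: In the calculation, the transition state lies at 55% of the stretch of the path in which the bonds change. On the position: the blind forecast that the transition state would be late does not hold: judged by how far the bond changes have come, the transition state is central.

B: Which of the two new bonds has come further there?

A: By the bond orders, at the transition state, C2-C3 is further along than C5-O9. On the sequence: the blind forecast that C2-C3 would change before C5-O9 along the path holds: along the path C5-O9 lags behind C2-C3.

B: Is there a break between the two events?

A: On the shape of the path: the forecast that the path would run in two stages does not hold: along the path the bonds change in one stage.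

B: How high is the top?

A: The calculation gives a 63.0 kcal/mol barrier in electronic energy above the minimum at the reactant end of the path at B3LYP-D3(BJ)/def2-SVP in the gas phase. With the second functional on the same geometries it gives a 60.4 kcal/mol barrier in electronic energy above the minimum at the reactant end of the path at ωB97M-V/def2-TZVP//B3LYP-D3(BJ)/def2-SVP in the gas phase. On the height: the blind forecast of 52.0 kcal/mol for the barrier in electronic energy above the minimum at the reactant end of the path at B3LYP-D3(BJ)/def2-SVP in the gas phase came out 11.0 kcal/mol too low.

B: Finish at the product end. Look at the ring oxygen and C5 there.

A: Close to the end of the stretch the calculation gives this: 95% into the stretch of the path in which the bonds change, the electronic energy at B3LYP-D3(BJ)/def2-SVP in the gas phase stands at 41.5 kcal/mol above the minimum at the reactant end of the path; C2-C3 is 1.49 Å long (bond order 0.93), C5-O9 is 1.73 Å long (0.72).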